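The bonds to be made and broken are read off the reaction as drawn, `CN(C)[C:4]([O:5][CH2:2][C:9](OC(F)(F)F)=[CH2:3])=[S:6]>>CN(C)[C:4](=[O:5])[S:6][CH2:3][C:9](OC(F)(F)F)=[CH2:2]`: S6-C3 forms and O5-C2 breaks.

The step drawn here, read from left to right, is a [3,3] rearrangement of an O-allylic thiono compound to the S-allylic thiolo compound, drawn as one step.

What is the molecule on the left? Its carbon C4 carries a dimethylamino group, a double bond to S6 and a single bond to O5. O5 is joined to the methylene carbon C2, and C2 is joined to C9. C9 carries the oxygen of a trifluoromethoxy group and a double bond to the terminal methylene carbon C3. C2 and C3 each carry two hydrogens, and C4 and C9 carry none.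

What is the molecule on the right? Here S6 links C4 to the methylene carbon C3, and C2 is the terminal methylene carbon.

Which further bonds differ between the two sides? At the carbon bearing the dimethylamino group, C4-O5 rises to a double bond and S6-C4 drops to a single bond. Along the three-carbon chain, C2-C9 rises to a double bond and C9-C3 drops to a single bond.

Only the level of the energy changes: the geometries are those of B3LYP-D3(BJ)/def2-SVP; the comparison is of electronic energies in the gas phase; a reaction energy is the difference between the reactant and the product, each at its lowest located minimum.

This step's reaction energy is -11.6 kcal/mol at B3LYP-D3(BJ)/def2-SVP and -13.6 kcal/mol at ωB97M-V/def2-TZVP; the shift is -2.0 kcal/mol.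

Among the 344 steps counted for this class, the shift has a median of -1.3 kcal/mol, eight of ten from -1.9 kcal/mol to -0.8 kcal/mol; this step is among those counted and lies under that span.

Given a further step of the class, take 1.3 kcal/mol off its reaction energy at B3LYP-D3(BJ)/def2-SVP to estimate the one at ωB97M-V/def2-TZVP, give or take 0.6 kcal/mol, as far as that span reaches from the median; it is the shift's spread that the margin measures: how near either level comes to the true value is another matter.

Applied to this step, the rule turns -11.6 kcal/mol into -12.9 kcal/mol (less 1.3 kcal/mol), where ωB97M-V/def2-TZVP gives -13.6 kcal/mol, a gap of 0.7 kcal/mol, outside the margin.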